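`N/[C:5](=[N:7]/[H])[CH:9]=O`

Both reactants carry an amino group on C5, and C5 is double-bonded to N7, which bears H7. C5 is also joined to a carbonyl carbon, C9. The hydrogen member is drawn as `N/[C:5](=[N:7]/[H])[CH:9]=O>>N[C:5]#[N:7].O=[CH2:9]`, with a hydrogen on C9. The methyl member is drawn as `C[C:9](=O)/[C:5](N)=[N:7]\[H]>>C[CH:9]=O.N[C:5]#[N:7]`, with a methyl group on C9. Nothing else differs between them. The changed group stands directly on a reacting atom: C9 is where the new bond to H7 forms and where the bond to C5 breaks. In the same step N7-H7 breaks, and C5, N7, H7 and C9 form a ring of four atoms at the transition state. C5 and N7 leave as `N#CN` in both members, and C9 leaves as `C=O` in the hydrogen member and as `CC=O` in the methyl member.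

What should the methyl group do to the barrier? The forecaster reasoned that the methyl group would make C9 a worse acceptor of H7. It reasoned that the aldehyde from the methyl member would be the more stable product and would push the other way. The forecaster concluded that product stabilization would outweigh the effect at C9, and it guessed that the methyl member would lie below the hydrogen member by a definite gap.

What follows is electronic energy at ωB97M-V/def2-TZVP on geometries from B3LYP-D3(BJ)/def2-SVP in the gas phase wherever nothing else is named, with each barrier counted from the minimum at the reactant end of the path. The blind forecast that the methyl member would have the lower barrier does not hold: the barrier in electronic energy above the minimum at the reactant end of the path at ωB97M-V/def2-TZVP//B3LYP-D3(BJ)/def2-SVP in the gas phase for the methyl member, 94.8 kcal/mol, is higher than that for the hydrogen member, 89.8 kcal/mol. As to the size of the gap, the blind forecast of 1.5 kcal/mol for the gap by which the methyl member would lie below the other, both barriers taken in electronic energy above the minimum at the reactant end of the path at ωB97M-V/def2-TZVP//B3LYP-D3(BJ)/def2-SVP in the gas phase, came out 6.5 kcal/mol too large. Going from one member to the other, the barrier in electronic energy above the minimum at the reactant end of the path at ωB97M-V/def2-TZVP//B3LYP-D3(BJ)/def2-SVP in the gas phase of the methyl member lies 5.0 kcal/mol above that of the hydrogen member.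

What do the two transition states look like? Bond orders are Wiberg bond orders in the IAO basis, at B3LYP-D3(BJ)/def2-SVP. The changed group stands on C9. Two bonds at that carbon come to mind here, C9-H7 and C5-C9. C9-H7 is further along than C5-C9 at the transition state of the hydrogen member, and at the transition state of the methyl member, C9-H7 is further along than C5-C9.

The bond to set beside C5-C9 now is N7-H7. At the transition state of the hydrogen member, C5-C9 is less advanced than N7-H7, and at the transition state of the methyl member, N7-H7 is further along than C5-C9. Across the set of bonds, the two members are about the same in the mean share of their change in bond order that the three forming and breaking bonds have made, the share of its change in bond order that C9-H7 has made, the share of its change in bond order that N7-H7 has made, the share of its change in bond order that C5-C9 has made and the synchronicity, all at the transition state. Along the path, the transition state is central in both members.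

Where does the step end? The reaction energy in electronic energy between the minima at the two ends of the path at ωB97M-V/def2-TZVP//B3LYP-D3(BJ)/def2-SVP in the gas phase for the methyl member, 17.0 kcal/mol, is lower than that for the hydrogen member, 19.8 kcal/mol.

How far does the effect on the barrier hang on the level? The hydrogen member has an 85.6 kcal/mol barrier in electronic energy above the minimum at the reactant end of the path at B3LYP-D3(BJ)/def2-SVP in the gas phase for the hydrogen member. The methyl member has a 90.1 kcal/mol barrier in electronic energy above the minimum at the reactant end of the path at B3LYP-D3(BJ)/def2-SVP in the gas phase for the methyl member.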